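In `C=C[N:4]=[N+:8]=[N-:9]` a vinyl group sits on N4 at one end of the azide chain, and N9 at the other end carries no substituent. In `Clc1ccc([C:7]#[CH:2])cc1` a chlorophenyl ring sits on C7 of the triple bond, and C2 carries a hydrogen. Each end of the azide must bond to one carbon of the alkyne. The product ring has five atoms, three nitrogens and two carbons. Two orientations are open to these partners. One of them, `C=C[N:4]=[N+:8]=[N-:9].Clc1ccc([C:7]#[CH:2])cc1>>C=C[n:4]1[n:8][n:9][cH:2][c:7]1-c1ccc(Cl)cc1`, forms N4-C7 and N9-C2 and yields `C=Cn1nncc1-c1ccc(Cl)cc1`, with the aryl-bearing carbon bonded to the vinyl-bearing nitrogen; this is the substituted carbon at substituted nitrogen path. The other, `C=C[N:4]=[N+:8]=[N-:9].Clc1ccc([C:7]#[CH:2])cc1>>C=C[n:4]1[n:8][n:9][c:7](-c2ccc(Cl)cc2)[cH:2]1`, forms N4-C2 and N9-C7 and yields `C=Cn1cc(-c2ccc(Cl)cc2)nn1`, with the aryl-bearing carbon bonded to the unsubstituted terminal nitrogen; this is the substituted carbon at terminal nitrogen path.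

The forecaster reasoned that the chlorophenyl group would give C2 the larger coefficient in the empty orbital of the alkyne and C7 the larger one in the filled orbital; the latter is probably mistaken, as an aryl group usually gives the terminal carbon the larger coefficient in both. The forecaster mistakenly thought that N9 would be the nucleophilic end of the azide and N4 the electrophilic end; in an azide the substituted nitrogen is the nucleophilic end and the terminal nitrogen the electrophilic one. From those premises the forecaster argued that pairing N9 with C2 and N4 with C7 would mildly favour the substituted carbon at substituted nitrogen path. The forecaster thought that the aryl ring on C7 and the vinyl group on N4 would have to twist away from each other on that path at a small cost. The forecaster expected that the other path would place the aryl ring next to N9 and avoid that cost. The forecaster judged that the two effects would nearly cancel. The forecaster expected that the substituted carbon at terminal nitrogen path would have the lower barrier and that the gap between the two barriers would stay small.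

Here the level is ωB97M-V/def2-TZVP//B3LYP-D3(BJ)/def2-SVP in the gas phase, energies are told in electronic energy and a barrier is measured from the separated molecules, save where something else is named. The blind forecast that the substituted carbon at terminal nitrogen path would have the lower barrier does not hold: the barrier in electronic energy above the separated molecules at ωB97M-V/def2-TZVP//B3LYP-D3(BJ)/def2-SVP in the gas phase on the substituted carbon at substituted nitrogen path, 20.0 kcal/mol, is lower than that on the substituted carbon at terminal nitrogen path, 21.4 kcal/mol. On the size of the gap, the blind forecast of 1.2 kcal/mol for the gap by which the substituted carbon at terminal nitrogen path would lie below the other, both barriers taken in electronic energy above the separated molecules at ωB97M-V/def2-TZVP//B3LYP-D3(BJ)/def2-SVP in the gas phase, came out 2.6 kcal/mol too large.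

Bond orders are Wiberg bond orders in the IAO basis, at B3LYP-D3(BJ)/def2-SVP. The next question is how far each new bond has come at the saddle point. N4-C7 has covered 19% of the way to its product bond order at the transition state of the substituted carbon at substituted nitrogen path, and N9-C2 has covered 25% of the way to its product bond order. The same question goes to the other orientation. N4-C2 has covered 22% of the way to its product bond order at the transition state of the substituted carbon at terminal nitrogen path, and N9-C7 has covered 21% of the way to its product bond order. N4-C2 and N9-C7 are about equally far along at the transition state of the substituted carbon at terminal nitrogen path.

Setting the two barriers against each other, the barrier in electronic energy above the separated molecules at ωB97M-V/def2-TZVP//B3LYP-D3(BJ)/def2-SVP in the gas phase of the substituted carbon at terminal nitrogen path lies 1.4 kcal/mol above that of the substituted carbon at substituted nitrogen path. The substituted carbon at substituted nitrogen path is favoured over the substituted carbon at terminal nitrogen path, of the paths computed.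

Position along the path comes next. The transition state is early in both paths, and the mean share of their change in bond order that the two forming bonds have made at the transition state of the substituted carbon at substituted nitrogen path, 22%, and that at the transition state of the substituted carbon at terminal nitrogen path, 22%, are about the same. A further measure of the two new bonds is their synchronicity. The synchronicity at the transition state of the substituted carbon at terminal nitrogen path, 0.98, is larger than that at the transition state of the substituted carbon at substituted nitrogen path, 0.86. The two products can be compared as well: the reaction energy in electronic energy between the separate, relaxed molecules of the two sides at ωB97M-V/def2-TZVP//B3LYP-D3(BJ)/def2-SVP in the gas phase on the substituted carbon at terminal nitrogen path, -73.0 kcal/mol, is lower than that on the substituted carbon at substituted nitrogen path, -70.7 kcal/mol. A final comparison sets the two barriers side by side at the level used for the geometries: the barrier in electronic energy above the separated molecules at B3LYP-D3(BJ)/def2-SVP in the gas phase on the substituted carbon at substituted nitrogen path, 13.5 kcal/mol, is lower than that on the substituted carbon at terminal nitrogen path, 15.2 kcal/mol.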